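`F[C:8]([CH:1]=[CH2:6])=[CH2:9].O=C1C[C:3](=[CH2:7])C(=O)O1`

Student: My paper quotes one barrier for this cycloaddition; how far does that number depend on the level at which it is taken?

Tutor: Start with the ring of atoms in which the bonds change. At the saddle point the reacting atoms C1, C6, C7, C3, C9 and C8 form a ring of six, in the endo arrangement. The diene is `F[C:8]([CH:1]=[CH2:6])=[CH2:9]`, with fluorine on C8. Its partner is `O=C1C[C:3](=[CH2:7])C(=O)O1`, a cyclic anhydride whose ring carbon C3 carries the methylene group C7.

Read the changes off the drawn structures. C6-C7 forms and C9-C3 forms. C6-C1, C8-C9 and C7-C3 each drop to a single bond, while C1-C8 rises to a double bond. In the product `O=C1C[C@:3]2(C(=O)O1)[CH2:9][C:8](F)=[CH:1][CH2:6][CH2:7]2` the atom C3 belongs to both rings, so the product is a spiro compound.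

The saddle point and the minima on both sides were optimised at B3LYP-D3(BJ)/def2-SVP. Every other level is a single point on those structures. What does going to each of the two other levels do to the barrier? And how high is the barrier at each of them?

Before any energy, the convention: barriers are counted from the separated molecules; unless something else is named they are given in electronic energy, in the gas phase, at B3LYP-D3(BJ)/def2-SVP.

Take the shifts in the order of the names of the levels. In the calculation, going from B3LYP-D3(BJ)/def2-SVP to PBE0-D3(BJ)/def2-SVP//B3LYP-D3(BJ)/def2-SVP, in electronic energy in the gas phase, lowers the barrier, counted from the separated molecules, by 1.9 kcal/mol. For the other level, going from B3LYP-D3(BJ)/def2-SVP to ωB97X-D/def2-SVP//B3LYP-D3(BJ)/def2-SVP, in electronic energy in the gas phase, raises the barrier, counted from the separated molecules, by 4.1 kcal/mol.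

Now the barriers themselves, in the same order of levels: with the saddle point and the minima on both sides kept as optimised at B3LYP-D3(BJ)/def2-SVP, the barrier in electronic energy above the separated molecules in the gas phase comes to 11.7 kcal/mol at B3LYP-D3(BJ)/def2-SVP, 9.8 kcal/mol at PBE0-D3(BJ)/def2-SVP and 15.8 kcal/mol at ωB97X-D/def2-SVP.

The reaction energy is the remaining quantity. At the geometry's own level the computed result is a reaction energy of -45.0 kcal/mol in electronic energy between the separate, relaxed molecules of the two sides at B3LYP-D3(BJ)/def2-SVP in the gas phase. The second level yields a reaction energy of -55.2 kcal/mol in electronic energy between the separate, relaxed molecules of the two sides at PBE0-D3(BJ)/def2-SVP//B3LYP-D3(BJ)/def2-SVP in the gas phase. At the third level the calculation finds a reaction energy of -52.9 kcal/mol in electronic energy between the separate, relaxed molecules of the two sides at ωB97X-D/def2-SVP//B3LYP-D3(BJ)/def2-SVP in the gas phase. Outside that comparison, ωB97M-V/def2-TZVP, which benchmarks usually find more accurate, gives this step a barrier of 18.8 kcal/mol and a reaction energy of -46.1 kcal/mol on the same geometries.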